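Notes on this step, for later. The ring to keep in mind is the one of six atoms at the saddle point of `Br[C:6]([CH:8]=[CH2:3])=[CH2:7].COC(C[CH:2]=[O:1])OC>>COC(C[C@H:2]1[CH2:3][CH:8]=[C:6](Br)[CH2:7][O:1]1)OC`: C3, C8, C6 and C7 from the diene, C2 and O1 from the aldehyde. The diene is `[CH2:3]=[CH:8][C:6](=[CH2:7])Br`, with the bromine on C6 and methylene ends at C3 and C7. The aldehyde is `COC(C[CH:2]=[O:1])OC`, with C2 as its carbonyl carbon and O1 as its oxygen.

Reading the two sides: two bonds form, C3-C2 and C7-O1. C8-C6 rises to a double bond. C3-C8 drops to a single bond, C6-C7 drops to a single bond, and C2-O1 drops to a single bond. The bromine stays on C6, and the side chain with its two methoxy groups stays on C2. The product `COC(C[C@H:2]1[CH2:3][CH:8]=[C:6](Br)[CH2:7][O:1]1)OC` is a six-membered ring containing O1. The step drawn here, read from left to right, is a hetero-Diels-Alder reaction of a diene with a heterodienophile. The transition state here is endo.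

The saddle point and the minima on both sides were optimised at B3LYP-D3(BJ)/def2-SVP in the gas phase. Every other level is a single point on those geometries. How high is the barrier at each level, and how far apart do the numbers lie? Energies are given in electronic energy at B3LYP-D3(BJ)/def2-SVP in the gas phase and a barrier is counted from the separated molecules, unless something else is named. The geometry's own level gives a barrier of 20.5 kcal/mol at B3LYP-D3(BJ)/def2-SVP in the gas phase, in electronic energy, above the separated molecules. The first single point swaps the basis set and comes to a barrier of 18.9 kcal/mol at B3LYP-D3(BJ)/6-31G(d)//B3LYP-D3(BJ)/def2-SVP in the gas phase, in electronic energy, above the separated molecules. The second swaps both functional and basis set and comes to a barrier of 26.5 kcal/mol at ωB97X-D/def2-TZVP//B3LYP-D3(BJ)/def2-SVP in the gas phase, in electronic energy, above the separated molecules.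

Now the energy of the whole step. The geometry's own level gives a reaction energy of -28.7 kcal/mol at B3LYP-D3(BJ)/def2-SVP in the gas phase, in electronic energy, between the separate, relaxed molecules of the two sides. The first single point comes to a reaction energy of -29.0 kcal/mol at B3LYP-D3(BJ)/6-31G(d)//B3LYP-D3(BJ)/def2-SVP in the gas phase, in electronic energy, between the separate, relaxed molecules of the two sides. The second comes to a reaction energy of -28.4 kcal/mol at ωB97X-D/def2-TZVP//B3LYP-D3(BJ)/def2-SVP in the gas phase, in electronic energy, between the separate, relaxed molecules of the two sides.

Back to the barrier, and how far each single point lies from the geometry's own level. For the first, with B3LYP-D3(BJ)/def2-SVP as the reference, B3LYP-D3(BJ)/6-31G(d)//B3LYP-D3(BJ)/def2-SVP gives a barrier, counted from the separated molecules, that is 1.6 kcal/mol lower, in electronic energy in the gas phase. For the second, with B3LYP-D3(BJ)/def2-SVP as the reference, ωB97X-D/def2-TZVP//B3LYP-D3(BJ)/def2-SVP gives a barrier, counted from the separated molecules, that is 6.0 kcal/mol higher, in electronic energy in the gas phase.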